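Take what sits around the sulfur in this reaction: `N#Cc1c([S@:9]([CH2:3][CH:2]=[CH2:5])=[O:1])cc(-c2ccc(Cl)cc2)oc1=O>>N#Cc1c([S:9][O:1][CH2:5][CH:2]=[CH2:3])cc(-c2ccc(Cl)cc2)oc1=O`. In the reactant S9 carries three things: the oxygen O1, the methylene carbon C3 of the allyl chain, and a carbon of the ring. The ring carbon next to that one bears the cyano group, and the ring also holds a carbonyl group and a chlorophenyl group. The chain runs through C3, C2 and C5, with the double bond between C2 and C5, and C5 is a bare methylene end with nothing on it but hydrogens.

In the product O1 sits on C5, and S9 keeps O1 and the ring but has lost C3. So C5-O1 forms and C3-S9 breaks. S9-O1 becomes single, C2-C3 becomes double, and C5-C2 becomes single. Read left to right, the step is a [2,3]-sigmatropic shift of an allyl sulfoxide.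

Two questions come straight from the drawing. How long are C5-O1 and C3-S9 in the transition structure, and what do those two contacts look like on either side of it? The reactant has a C3-S9 distance of 1.84 Å in the path's first minimum, and the product has C5-O1 measuring 1.46 Å at the path's product end. Between these two pictures stands the saddle point, with 2.04 Å for C5-O1 and 2.41 Å for C3-S9 in the transition structure.

GFN2-xTB yielded the Wiberg bond orders. How far has each bond changed in that same picture? The forming bond shows a bond order of 0.32 for C5-O1 in the transition state, beside a bond order of 0.35 for C3-S9 for the breaking one. Around this pair the saddle point has a bond order of 1.62 for S9-O1, a bond order of 1.49 for C2-C3 and a bond order of 1.46 for C5-C2.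

That leaves the energy: how high is the barrier, and where does the step come out? For the energies, barriers start from the reactant-side minimum, as gas-phase electronic energy, unless said otherwise. Both geometries and energies were taken from OrbMol v2, a neural network potential. The calculation gives this shift a 22.0 kcal/mol barrier. The step closes with a reaction energy of -3.2 kcal/mol from the first minimum to the last. The path was followed from a single starting conformer. The potential aims to copy ωB97M-V with def2-TZVPD. The energy of the saddle point was lowered by three tenths of a kcal/mol, a correction fitted to DFT on related steps. The sign of the gas-phase reaction energy is no guide to solution, where an allylic sulfoxide is as a rule favoured over its sulfenate, though less so with an electron-poor ring on sulfur.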